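`C[C:3](=O)[C:4](N)=O.N/[CH:2]=[CH:7]/O>>C[C:3](=O)[C@H:7](O)[C@@H:2](N)[C:4](N)=O`

Drawn here are a keto amide, with its ketone carbonyl carbon bonded directly to its amide carbonyl carbon, and an alkene that bears an amino group at one end and a hydroxyl group at the other. C4-C2 forms, C3-C7 forms and C4-C3 breaks. Of the three places along the path, is it at the transition state that the alkene carbon bearing the amino group is most positive?

In the naming used from here on, partner A is `C[C:3](=O)[C:4](N)=O`, which bears C3 and C4, and partner B is `N/[CH:2]=[CH:7]/O`, which bears C2 and C7. In the calculation, at the reactant end of the path the two partners lie side by side in one complex.

Reactant end of the path, transition state, product end: in that order, the labelled atoms' IAO charges, at B3LYP-D3(BJ)/def2-SVP, in e: C4 0.38, 0.28, 0.41; C3 0.34, 0.26, 0.37; C7 0.00, 0.06, 0.05; C2 -0.05, 0.08, -0.05.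

C2 is the alkene carbon that bears the amino group, and C4 is the carbonyl carbon of the primary amide: of the three places it is at the transition state that C2 is most positive: by 0.13 e against the reactant end of the path, by 0.13 e against the product end; of the three places it is at the transition state that C4 is most negative: by 0.10 e against the reactant end of the path, by 0.13 e against the product end.

Once more in the order reactant end of the path, transition state, product end, the bonds that change have these Wiberg orders (IAO basis, at B3LYP-D3(BJ)/def2-SVP): C4-C2 0.01, 0.17, 0.93; C3-C7 0.05, 0.84, 0.95; C4-C3 0.90, 0.45, 0.00; C7-C2 1.69, 1.02, 0.93.

C3 is the ketone carbon, with the methyl group beside it, and C7 is the alkene carbon that bears the hydroxyl group; of the bonds that form or break, C3-C7, which forms, has come furthest at the transition state, 87% of its change in bond order, and C4-C2, which forms, least, 18%.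

The synchronicity at the transition state is 0.66: it is counted only over the bonds that form or break (C4-C2, C3-C7 and C4-C3), not over those that only change their order, and 1 would mean that all of them have gone through the same share of their change in bond order.

The reacting carbons C2, C7, C3 and C4 make up a ring of four atoms at the transition state, and to reach its shape at the transition state partner A needs 64.1 kcal/mol of electronic energy and partner B 20.7 kcal/mol at B3LYP-D3(BJ)/def2-SVP in the gas phase: the larger part of the distortion is partner A's. Set beside the cost of bending the keto amide and the alkene, the computed structure shows an electronic interaction energy of -61.2 kcal/mol between the two distorted partners at the transition state at B3LYP-D3(BJ)/def2-SVP in the gas phase.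

Added up over the changing bonds that end at one atom, the Wiberg orders at the reactant end of the path, at the transition state and at the product end come to: C2 (C4-C2 and C7-C2): 1.70, 1.19, 1.86, lowest at the transition state; C4 (C4-C2 and C4-C3): 0.91, 0.62, 0.93, lowest at the transition state.

Lowest at the transition state, by 0.10 or more against both ends, in 84, neither lowest nor highest by that much in 15, highest in 1: that is how the sum of the orders of an atom's changing bonds stands in every 100 labelled carbon and hydrogen atoms, in the steps computed for this set as this one was, that have two or more such bonds and are more positive at the transition state than at either end of the path; C2 is among the 84 with the lowest sum at the transition state.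

For the insertion of the alkene carbons between the two carbonyl groups, the calculation gives a barrier in electronic energy above the separated molecules at ωB97M-V/def2-TZVP//B3LYP-D3(BJ)/def2-SVP in the gas phase that comes to 30.2 kcal/mol.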